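Two bonds to keep straight in `C/[CH:5]=[CH:4]/[CH2:10][O:1][c:9]1cc[c:2](C2CC2)[cH:8][cH:7]1>>C[C@H:5]([CH:4]=[CH2:10])[C@@H:7]1[C:9](=[O:1])C=C[C:2](C2CC2)=[CH:8]1`: C7-C5 forms and O1-C10 breaks. The rest of the drawing has to rearrange around them. C9-O1 rises to a double bond, and C10-C4 rises to a double bond. C4-C5 drops to a single bond. C7-C9 drops to a single bond, and C7-C8 drops to a single bond. C8-C2 rises to a double bond. So the chain ends up attached through C5, the carbon that carries the methyl group, with C10 as its new terminal methylene. The six-membered carbon ring stays in place, with O1 on C9 as a ketone oxygen, a hydrogen still on C7, and the cyclopropyl group still on C2.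

The step drawn here, read from left to right, is a Claisen-type [3,3]-sigmatropic rearrangement of an allyl vinyl or allyl aryl ether, sulfide or amine.

The saddle point and the minima on both sides were optimised at B3LYP-D3(BJ)/def2-SVP, and every other level in these notes is a single point on those structures. At the saddle point, six of the labelled atoms form a ring, in a boat shape. Things to pin down for this one saddle point: how high is the barrier, and how far does its number differ from level to level? In which direction does each level take it? Energies are given in electronic energy at B3LYP-D3(BJ)/def2-SVP in the gas phase and a barrier is counted from the reactant at its lowest located minimum, unless something else is named.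

Basis sets come first, with the functional kept. From B3LYP-D3(BJ)/def2-SVP to B3LYP-D3(BJ)/6-31G(d)//B3LYP-D3(BJ)/def2-SVP the barrier, counted from the reactant at its lowest located minimum, moves by 1.0 kcal/mol: the two values count as about the same; both barriers are in electronic energy in the gas phase. With the other basis set in its place, from B3LYP-D3(BJ)/def2-SVP to B3LYP-D3(BJ)/def2-TZVP//B3LYP-D3(BJ)/def2-SVP the barrier, counted from the reactant at its lowest located minimum, falls by 2.1 kcal/mol; both barriers are in electronic energy in the gas phase.

Then come the levels with another functional, each with its own basis set. From B3LYP-D3(BJ)/def2-SVP to M06-2X/6-31G(d)//B3LYP-D3(BJ)/def2-SVP the barrier, counted from the reactant at its lowest located minimum, rises by 9.7 kcal/mol; both barriers are in electronic energy in the gas phase. Next in line, from B3LYP-D3(BJ)/def2-SVP to PBE0-D3(BJ)/def2-TZVP//B3LYP-D3(BJ)/def2-SVP the barrier, counted from the reactant at its lowest located minimum, rises by 2.7 kcal/mol; both barriers are in electronic energy in the gas phase. For the remaining level, from B3LYP-D3(BJ)/def2-SVP to ωB97X-D/6-311+G(d,p)//B3LYP-D3(BJ)/def2-SVP the barrier, counted from the reactant at its lowest located minimum, rises by 4.8 kcal/mol; both barriers are in electronic energy in the gas phase.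

As for the barrier heights themselves, in that same order of levels, keeping the structures of the saddle point and of the minima on both sides as B3LYP-D3(BJ)/def2-SVP gave them, the barrier in electronic energy above the reactant at its lowest located minimum in the gas phase is 35.3 kcal/mol at B3LYP-D3(BJ)/def2-SVP, 34.3 kcal/mol at B3LYP-D3(BJ)/6-31G(d), 33.2 kcal/mol at B3LYP-D3(BJ)/def2-TZVP, 45.0 kcal/mol at M06-2X/6-31G(d), 38.0 kcal/mol at PBE0-D3(BJ)/def2-TZVP and 40.1 kcal/mol at ωB97X-D/6-311+G(d,p).

Now the reaction energies, in the same order, with the geometry's own level at the head. The step carries a 12.8 kcal/mol reaction energy between the reactant and the product, each at its lowest located minimum, in electronic energy at B3LYP-D3(BJ)/def2-SVP in the gas phase. Next to it stands a 12.1 kcal/mol reaction energy between the reactant and the product, each at its lowest located minimum, in electronic energy at B3LYP-D3(BJ)/6-31G(d)//B3LYP-D3(BJ)/def2-SVP in the gas phase. Then comes an 11.7 kcal/mol reaction energy between the reactant and the product, each at its lowest located minimum, in electronic energy at B3LYP-D3(BJ)/def2-TZVP//B3LYP-D3(BJ)/def2-SVP in the gas phase. After that the calculation has a 14.1 kcal/mol reaction energy between the reactant and the product, each at its lowest located minimum, in electronic energy at M06-2X/6-31G(d)//B3LYP-D3(BJ)/def2-SVP in the gas phase. Alongside it stands a 12.2 kcal/mol reaction energy between the reactant and the product, each at its lowest located minimum, in electronic energy at PBE0-D3(BJ)/def2-TZVP//B3LYP-D3(BJ)/def2-SVP in the gas phase. The list closes with an 8.4 kcal/mol reaction energy between the reactant and the product, each at its lowest located minimum, in electronic energy at ωB97X-D/6-311+G(d,p)//B3LYP-D3(BJ)/def2-SVP in the gas phase.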